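In the diene `CO[C:3]([CH:7]=[CH2:1])=[CH2:2]` the methoxy group sits on C3, an inner carbon of the chain. C3 carries the methylene end C2 directly, and the other methylene end, C1, is reached through the vinyl carbon C7. In the aldehyde `N#Cc1cccc([CH:9]=[O:8])c1` the carbonyl carbon C9 carries a hydrogen and a benzene ring, and that ring bears a cyano group. O8 is the carbonyl oxygen. The reacting atoms are the two methylene ends and the two atoms of the carbonyl.

Two bonds form, and a six-membered ring closes that holds O8, C9, C3, C7 and the two methylene carbons. The fork lies in which end goes to which carbonyl atom. The paths named meta are drawn as `CO[C:3]([CH:7]=[CH2:1])=[CH2:2].N#Cc1cccc([CH:9]=[O:8])c1>>CO[C:3]1=[CH:7][CH2:1][O:8][C@@H:9](c2cccc(C#N)c2)[CH2:2]1`: C2-C9 forms and C1-O8 forms. The paths named para are drawn as `CO[C:3]([CH:7]=[CH2:1])=[CH2:2].N#Cc1cccc([CH:9]=[O:8])c1>>CO[C:3]1=[CH:7][CH2:1][C@@H:9](c2cccc(C#N)c2)[O:8][CH2:2]1`: C1-C9 forms and C2-O8 forms. Each of these two connections comes in an exo and an endo form, which gives four paths with the names exo meta, endo para, exo para and endo meta. In the drawn products, C3-C7 rises to a double bond, C2-C3 drops to a single bond, C7-C1 drops to a single bond and C9-O8 drops to a single bond.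

The forecaster reasoned that the methoxy group would act as a donor, but mistook C1 for the end where it would raise the electron density most strongly, which for a donor on C3 is C2. It reasoned that C9 would be the electrophilic end of the carbonyl and that the cyano group would make it more so. From its mistaken premise about C1, the forecaster expected that C1 on C9 and C2 on O8 would be the best electronic match and that the para paths would have lower barriers than the meta paths. It expected that the endo form would come in below the exo form within each of the two connections.

The setting, unless another is named: electronic energy, ωB97M-V/def2-TZVP//B3LYP-D3(BJ)/def2-SVP, the gas phase, with a barrier measured from the separated molecules. Now the four barriers. The blind forecast that the barriers would rise in the order the endo para path, the exo para path, the endo meta path and the exo meta path does not hold: in rising order of the barrier in electronic energy above the separated molecules at ωB97M-V/def2-TZVP//B3LYP-D3(BJ)/def2-SVP in the gas phase: the endo meta path, 20.3 kcal/mol; the exo meta path, 23.7 kcal/mol; the endo para path, 28.8 kcal/mol; the exo para path, 30.7 kcal/mol.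

Take the two meta forms. Between them, the barrier in electronic energy above the separated molecules at ωB97M-V/def2-TZVP//B3LYP-D3(BJ)/def2-SVP in the gas phase of the endo meta path lies 3.4 kcal/mol below that of the exo meta path. The endo meta path is favoured over the exo meta path, of the paths computed. Across the two connections, with both paths in the endo form, the barrier in electronic energy above the separated molecules at ωB97M-V/def2-TZVP//B3LYP-D3(BJ)/def2-SVP in the gas phase of the endo para path lies 8.5 kcal/mol above that of the endo meta path. The barrier in electronic energy above the separated molecules at ωB97M-V/def2-TZVP//B3LYP-D3(BJ)/def2-SVP in the gas phase of the exo para path lies 10.4 kcal/mol above that of the endo meta path. The products also enter the comparison. In rising order of the reaction energy in electronic energy between the separate, relaxed molecules of the two sides at ωB97M-V/def2-TZVP//B3LYP-D3(BJ)/def2-SVP in the gas phase: the endo meta path, -26.1 kcal/mol, and the exo meta path, -26.1 kcal/mol, and the endo para path, -25.3 kcal/mol, and the exo para path, -25.3 kcal/mol, about the same.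

The next question is the transition states. At each one the reacting atoms form a ring of six atoms. By bond order is meant the Wiberg bond order in the IAO basis, by charge the IAO charge, at B3LYP-D3(BJ)/def2-SVP. The transition state is central in all four paths. How far have the two new bonds come on each path? Take the meta connection in its exo form: C2-C9 stands at 53% of its change in bond order at the transition state of the exo meta path, while C1-O8 stands at 35% of its change in bond order. At the transition state of the exo meta path, C1-O8 is less advanced than C2-C9. In its endo form, C2-C9 stands at 53% of its change in bond order at the transition state of the endo meta path, while C1-O8 stands at 36% of its change in bond order. At the transition state of the endo meta path, C1-O8 is less advanced than C2-C9. The para connection in its endo form has the new bonds C1-C9 and C2-O8: C1-C9 stands at 48% of its change in bond order at the transition state of the endo para path, while C2-O8 stands at 42% of its change in bond order. In its exo form, C1-C9 stands at 48% of its change in bond order at the transition state of the exo para path, while C2-O8 stands at 43% of its change in bond order. At the transition state of the exo para path, C1-C9 and C2-O8 are about equally far along.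

Next come the charges at the transition state, beginning with the carbonyl atoms. At the carbonyl carbon, in rising order of the charge on C9 at the transition state: the exo para path, 0.12 e, and the endo para path, 0.13 e, about the same; the endo meta path, 0.16 e, and the exo meta path, 0.16 e, about the same. At the carbonyl oxygen, in rising order of the charge on O8 at the transition state: the endo meta path, -0.48 e, and the exo meta path, -0.47 e, about the same; the endo para path, -0.44 e, and the exo para path, -0.43 e, about the same. The end of the diene that bonds to C9 carries a charge of -0.35 e on C2 at the transition state of the exo meta path and a charge of -0.27 e on C1 at the transition state of the endo para path. The end that bonds to O8 carries a charge of -0.12 e on C1 at the transition state of the exo meta path and a charge of -0.18 e on C2 at the transition state of the endo para path. Does the charge on C9 go along with the barrier here? Among the four paths, in every pair that differs in both, the lower barrier in electronic energy above the separated molecules at ωB97M-V/def2-TZVP//B3LYP-D3(BJ)/def2-SVP in the gas phase goes with the more positive charge on C9 at the transition state; in two further pairs the barrier differs though that charge does not.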